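Which bonds change in `C=[C:7]1C(C)[CH:9]1[CH2:4][OH:6]>>C=[C:7](C(C)[CH:9]=[CH2:4])[OH:6]`, and how high is the barrier of this step?

Sorted by what happens to the bonds, this step stands with steps that start from one molecule, from two public data sets, recomputed alike, in which likewise a carbon-oxygen bond forms, a carbon-carbon bond breaks, a carbon-oxygen bond breaks and a carbon-carbon single bond becomes a double bond. Of a structure only the changing bonds, and which of them have an atom in common, decide on membership; 10 non-hydrogen atoms is the largest member's size.

Start with the bonds to be made and broken: C7-O6 forms, C7-C9 breaks and C4-O6 breaks, and C9-C4 rises to a double bond. The reactant is a primary alcohol built on a methylenecyclopropane. Its three-membered ring consists of C7, C9 and one further carbon atom. C7 carries the exocyclic methylene group through a double bond and holds no hydrogen. The further ring carbon bears a methyl group and one hydrogen. C9 bears one hydrogen and the side chain, whose carbon C4 is a methylene carbon joined to the hydroxyl oxygen O6. At the saddle point the reacting atoms C7, C9, C4 and O6 make a ring of four atoms. The three-membered ring is lost with C7-C9. The product is an open-chain isomer of the reactant, an enol: C7 now bears the hydroxyl group on its double bond to the methylene carbon, and C9 and C4 are a new vinyl group, with one hydrogen on C9 and two on C4.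

The geometries come from B3LYP-D3(BJ)/def2-SVP; the barriers, electronic energies in the gas phase, count from the minimum at the reactant end of the path. Between B3LYP/def2-SVP and B3LYP-D3(BJ)/def2-SVP this step's barrier moves by -0.7 kcal/mol: from 74.5 kcal/mol to 73.8 kcal/mol. The class's own record, 343 steps computed alike: a median move of -0.1 kcal/mol, eight of ten from -0.8 kcal/mol to +0.4 kcal/mol: this step lies inside that span. A small median move, -0.1 kcal/mol: the allowance is what to mind; for a next step of this class computed alike, add the class's median to its barrier at B3LYP/def2-SVP and allow 0.7 kcal/mol either way for the barrier at B3LYP-D3(BJ)/def2-SVP: eight of ten or more of the counted steps lay inside. Taken as it is, this step's barrier at B3LYP/def2-SVP misses the one at B3LYP-D3(BJ)/def2-SVP by 0.7 kcal/mol; the sum with the median, 74.4 kcal/mol, is 0.6 kcal/mol off, within the allowance. This step belongs to the 343 steps counted.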